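I start with what is drawn. The molecule is `C=CCCC(=C)c1ncco1`, with labels `c1coc([C:3]([CH2:4][CH2:5][CH:2]=[CH2:9])=[CH2:6])n1`. An oxazolyl ring sits on C3. C3 carries a double bond to the methylene end C6 and a single bond to C4. C4 is joined to C5, C5 to C2, and C2 carries a double bond to the methylene end C9. That makes a chain of six carbons with a double bond at each end and one heteroaryl group on an inner carbon.

Now the bonds. C9-C6 forms. C5-C4 breaks. C2-C5 rises to a double bond. C4-C3 rises to a double bond. C9-C2 drops to a single bond. C3-C6 drops to a single bond. I write the product down and get `C=CCCC(=C)c1ncco1`. It is the same molecule with the labels moved. The reacting atoms form a ring of six atoms at the transition state, and its shape is a chair.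

What would one expect with only this in hand? The forecaster reasoned that reactant and product have the same energy, so that the transition state should sit at the middle of the path. It expected the forming and the breaking bond to advance in concert, with neither leading. It thought there was no cause for a hidden intermediate or a shelf, so the path should run as one smooth event. For the height, the forecaster reasoned that the conjugating ring on C3 should stabilise radical-like character on the inner carbon. It expected that to take something off the barrier of the unsubstituted diene.

Now I walk the path. I need my conventions before any number: barriers are counted from the minimum at the reactant end of the path; unless something else is named they are given in electronic energy, in the gas phase, at B3LYP-D3(BJ)/def2-SVP. And for the bonds, by bond order is meant the Wiberg bond order in the IAO basis, by charge the IAO charge.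

I stop on the way up and look at the two ends C9 and C6, and at the link between C5 and C4: at 25% of the stretch of the path in which the bonds change the electronic energy at B3LYP-D3(BJ)/def2-SVP in the gas phase is 19.5 kcal/mol above the minimum at the reactant end of the path, with C9-C6 at 2.18 Å (bond order 0.24), C5-C4 at 1.63 Å (0.89).

Next question: where is the top? For the location, the blind forecast that the transition state would be central holds: judged by how far the bond changes have come, the transition state is central.

How high is it? The path's own level yields a barrier of 26.9 kcal/mol in electronic energy above the minimum at the reactant end of the path at B3LYP-D3(BJ)/def2-SVP in the gas phase. On the same geometry, the second level returns a barrier of 32.8 kcal/mol in electronic energy above the minimum at the reactant end of the path at ωB97M-V/def2-TZVP//B3LYP-D3(BJ)/def2-SVP in the gas phase. Against the height, the blind forecast of 30.0 kcal/mol for the barrier in electronic energy above the minimum at the reactant end of the path at B3LYP-D3(BJ)/def2-SVP in the gas phase was 3.1 kcal/mol too high.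

Do the two sigma bonds keep pace with each other? On the sequence, the blind forecast that the two bonds would change together along the path does not hold: along the path C5-C4 lags behind C9-C6.

Does anything interrupt the run from one end to the other? The forecast that the path would run in one stage holds: the path has a single stage.

I finish near the product end and look at the same two atom pairs once again: at 98% of the stretch of the path in which the bonds change the electronic energy at B3LYP-D3(BJ)/def2-SVP in the gas phase is 8.0 kcal/mol above the minimum at the reactant end of the path, with C9-C6 at 1.58 Å (bond order 0.94), C5-C4 at 2.59 Å (0.06).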